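Question: which bonds change in the step below, and what does it teach about a further step of its class?

In `CC1=C(C=O)[C@H:2]2[N:7]=[N:6][C@:3]1(C)[N:4]=[N:8]2>>Cc1c(C=O)[cH:2][n:7][n:6][c:3]1C.[N:8]#[N:4]`, the bridgehead C3 carries a methyl group and the bridgehead C2 a hydrogen; the alkene carbon bonded to C3 bears another methyl group, and the alkene carbon bonded to C2 bears the formyl group.

The step drawn here, read from left to right, is a retro-Diels-Alder loss of dinitrogen from the bicyclic adduct of an azine and an alkyne.

The reactant is a bicycle in which three two-atom bridges join C2 and C3: the carbon-carbon double bond, the nitrogen pair N7-N6 and the nitrogen pair N4-N8, both pairs drawn double. Two bonds break, C3-N4 and N8-C2, so the whole N4-N8 bridge leaves the bicycle as dinitrogen, and N4-N8 rises to a triple bond. The new ring is six-membered and holds C2, N7, N6, C3 and the two former alkene carbons, with its two nitrogens adjacent. C3-N6 and C2-N7 gain double-bond character, and in the drawing with those two double bonds, N7-N6 drops to a single bond. Each of C2 and C3 now has one nitrogen neighbour, N7 and N6 respectively.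

Both barriers count from the reactant at its lowest located minimum, at B3LYP-D3(BJ)/def2-SVP, with geometries and harmonic frequencies of that level, as an ideal gas at 298.15 K and 1 atm; in this class one molecule passes through the saddle point. A free energy of activation holds more than the electronic barrier: the changes in zero-point energy and thermal enthalpy, and the entropy change times minus the temperature. This step's correction, -0.9 kcal/mol, is the barrier in free energy, 0.6 kcal/mol, less the electronic barrier, 1.5 kcal/mol. -0.8 kcal/mol is the median correction over 53 of the class's steps, and -1.0 kcal/mol to -0.7 kcal/mol holds four in five of them; the step told here lies inside that range. The class's lesson for a further step: electronic barrier less 0.8 kcal/mol for the barrier in free energy; a margin of 0.2 kcal/mol covered at least four in five counted steps. On this step the rule predicts 0.7 kcal/mol, the calculation finds 0.6 kcal/mol, 0.1 kcal/mol away, inside the margin.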